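`CO[C:4]1=[CH:10][C@@H:11]2[C:2](=O)[O:7][C@H:1]1[C:8](C)=[C:9]2OC>>CO[c:4]1[cH:10][cH:11][c:9](OC)[c:8](C)[cH:1]1.O=[C:2]=[O:7]`

`CO[C:4]1=[CH:10][C@@H:11]2[C:2](=O)[O:7][C@H:1]1[C:8](C)=[C:9]2SC>>CO[c:4]1[cH:10][cH:11][c:9](SC)[c:8](C)[cH:1]1.O=[C:2]=[O:7]`

Read from left to right, both reactions drawn here are of one class: each is a retro-Diels-Alder loss of carbon dioxide from the bicyclic adduct of a 2-pyrone and an alkyne.

One change separates the two structures: C9 carries a methoxy group in the methoxy member and a methylthio group in the methylthio member. Everything else in the two drawings is shared, so what comes next covers both reactions at once. Each reactant is a bicycle, a six-membered carbon ring spanned by a two-atom bridge. That bridge is a cyclic ester unit, made of the carbonyl carbon C2 and the ring oxygen O7. It links the two bridgeheads, with C2 bonded to C11 and O7 bonded to C1. Two carbon bridges also join C1 and C11. One holds the double bond C10-C4, with a methoxy group on C4 and a hydrogen on C10. The other holds the double bond C9-C8, with a methyl group on C8 and the varied group on C9. Two bonds break, C11-C2 and C1-O7, and no bond forms. The varied group's carbon, C9, has neither of these bonds. It is bonded to C11, so the group stands next to an atom that loses a bond. The products are carbon dioxide, made of C2, O7 and the carbonyl oxygen, and a benzene ring that keeps all three substituents on their carbons.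

Gaps of 1.0 kcal/mol or less are left uncalled; both media use one set of geometries, optimised in the gas phase; the numbers compared are electronic energies at B3LYP-D3(BJ)/def2-SVP; for either member a barrier is the height above the reactant at its lowest located minimum.

The methoxy member's barrier stands at 12.6 kcal/mol and the methylthio member's at 15.1 kcal/mol in the gas phase: the methoxy member has the lower barrier, by 2.5 kcal/mol.

In a conductor-like polarizable continuum model of acetonitrile one finds a barrier of 10.9 kcal/mol for the methoxy member and of 13.8 kcal/mol for the methylthio member: the two lie 2.9 kcal/mol apart, and the methoxy member has the lower barrier.

Going from the gas phase to the conductor-like model of acetonitrile, the barrier of the methoxy member moves by -1.7 kcal/mol, that of the methylthio member by -1.3 kcal/mol; the gap, the methylthio member's barrier less the methoxy member's, goes from +2.5 kcal/mol to +2.9 kcal/mol: a move of 0.4 kcal/mol.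

With 329 pairs of 247 reactions of this class counted, the sizes of the moves have these medians: 1.0 kcal/mol for a barrier, 0.4 kcal/mol for a gap; for eight of ten gaps the move is 0.7 kcal/mol or less; 129 of the pairs have a gap that is called in the gas phase: in the conductor-like model of acetonitrile the order is kept in 109 of these, turned round in none and too close to call in 20; the class's count takes in this pair too.

Where a further pair of the class comes in, what the gap is in the gas phase serves as the estimate in the conductor-like model of acetonitrile, and eight of ten stay within 0.7 kcal/mol of that; a barrier by itself moves by 1.0 kcal/mol in the median, at least twice as far as a gap (0.4 kcal/mol); these numbers leave aside how near the continuum model comes to the truth.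

Here the gap moves by 0.4 kcal/mol, which is within the allowance of 0.7 kcal/mol; the pair's order holds: the methoxy member has the lower barrier in the gas phase and in the conductor-like model of acetonitrile.

How often such an estimate holds was counted on some computed cases of the class; for further cases it may hold less often.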